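`CC(C)[C:4]1=[CH:2][C:8](C)(C)[S:1][CH:3]=[CH:6]1`

Two methyl groups sit on C8 of `CC(C)[C:4]1=[CH:2][C:8](C)(C)[S:1][CH:3]=[CH:6]1`, the saturated ring carbon bonded to S1, and an isopropyl group sits on C4, two ring bonds away from C8. C2, between those two carbons, carries one hydrogen, as do C3 and C6 on the other side of the ring. The ring has six members, five carbon atoms and one sulfur. Its two double bonds are C2-C4 and C3-C6. The step as drawn is `CC(C)[C:4]1=[CH:2][C:8](C)(C)[S:1][CH:3]=[CH:6]1>>CC(C)/[C:4]([CH:2]=[C:8](C)C)=[CH:6]/[CH:3]=[S:1]`.

The step drawn here, read from left to right, is a six-electron ring opening of a 2H-thiopyran, in which the bond from sulfur to the saturated ring carbon breaks, to an open-chain thiocarbonyl compound with a cis middle double bond.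

In the drawing, S1-C8 breaks, while C2-C4 and C3-C6 each drop to a single bond. S1-C3 rises to a double bond, and so do C8-C2 and C4-C6. The isopropyl group stays on C4, and the two methyl groups stay on C8.

From these structures one would expect the two methyl groups to make S1-C8 a tertiary carbon-sulfur bond that would be weaker than an unsubstituted one. They should also stabilize the open form through the alkene at C8. The forecaster judged the thiocarbonyl group to be the main cost of the opening. It reasoned that this carbon-sulfur pi bond would be weak compared with the sigma bond given up. The conjugated open chain should recover part of that loss. The forecaster concluded that the opening would be uphill. It expected a barrier above that reaction energy, with the carbon-sulfur bond partly broken and the new pi bonds only partly developed.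

The question now is how high the saddle point stands, and the figures that come next all belong to that one saddle point. Unless the sentence names something else, read every energy as electronic energy at ωB97M-V/def2-TZVP on geometries from B3LYP-D3(BJ)/def2-SVP in the gas phase and every barrier as measured from the reactant at its lowest located minimum. The calculation finds a barrier that comes to 30.5 kcal/mol above the reactant at its lowest located minimum, in electronic energy at ωB97M-V/def2-TZVP//B3LYP-D3(BJ)/def2-SVP in the gas phase. As for the height of this climb, the blind forecast of 33.0 kcal/mol for the barrier in electronic energy above the reactant at its lowest located minimum at ωB97M-V/def2-TZVP//B3LYP-D3(BJ)/def2-SVP in the gas phase lies 2.5 kcal/mol over the calculated value.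

Zero-point energy is the first term to enter, and with it the step has a barrier that comes to 29.1 kcal/mol above the reactant at its lowest located minimum, in electronic energy with zero-point energy at ωB97M-V/def2-TZVP//B3LYP-D3(BJ)/def2-SVP in the gas phase. Enthalpy stands next, with a barrier that comes to 29.2 kcal/mol above the reactant at its lowest located minimum, in enthalpy at ωB97M-V/def2-TZVP//B3LYP-D3(BJ)/def2-SVP in the gas phase. The free energy of activation is the difference in free energy between the transition state and the reactant at a given temperature and standard state, the quantity that enters the rate in transition-state theory. For this opening, the computed value is a barrier that comes to 28.7 kcal/mol above the reactant at its lowest located minimum, in free energy (harmonic, 1 atm) at ωB97M-V/def2-TZVP//B3LYP-D3(BJ)/def2-SVP in the gas phase. The treatment of the low modes is the next setting, and it gives a barrier that comes to 28.8 kcal/mol above the reactant at its lowest located minimum, in free energy (low modes after Grimme, 1 atm) at ωB97M-V/def2-TZVP//B3LYP-D3(BJ)/def2-SVP in the gas phase. The standard state remains. The harmonic treatment there gives a barrier that comes to 28.7 kcal/mol above the reactant at its lowest located minimum, in free energy (harmonic, 1 M) at ωB97M-V/def2-TZVP//B3LYP-D3(BJ)/def2-SVP in the gas phase. The low-mode treatment gives a barrier that comes to 28.8 kcal/mol above the reactant at its lowest located minimum, in free energy (low modes after Grimme, 1 M) at ωB97M-V/def2-TZVP//B3LYP-D3(BJ)/def2-SVP in the gas phase.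

What remains is where the step leads, the open-chain thiocarbonyl compound `CC(C)=C/C(=C\C=S)C(C)C`. The path ends with a reaction energy of 22.9 kcal/mol between the minima at the two ends of the path, in electronic energy at ωB97M-V/def2-TZVP//B3LYP-D3(BJ)/def2-SVP in the gas phase. The same ends show a reaction energy of 17.1 kcal/mol between the minima at the two ends of the path, in electronic energy at B3LYP-D3(BJ)/def2-SVP in the gas phase. The opening also carries a reaction energy of 17.6 kcal/mol between the reactant and the product, each at its lowest located minimum, in electronic energy at ωB97M-V/def2-TZVP//B3LYP-D3(BJ)/def2-SVP in the gas phase. The blind forecast of 12.0 kcal/mol for the reaction energy in electronic energy between the reactant and the product, each at its lowest located minimum at ωB97M-V/def2-TZVP//B3LYP-D3(BJ)/def2-SVP in the gas phase lies 5.6 kcal/mol under the calculated value.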